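Which bonds have to be made and broken between the named atoms of `CO[C:1]#[CH:3].C[S:7][OH:6]>>CO[C:1](=[CH2:3])[S@@:7](C)=[O:6]`? The step drawn here, read from left to right, is a syn addition of a sulfenic acid to an alkyne over five centres, giving the vinyl sulfoxide. C3-H6 and C1-S7 have to form, and O6-H6 has to break. The alkyne `CO[C:1]#[CH:3]` is terminal: C1 bears the methoxy group and C3 bears one hydrogen, with a triple bond between them. The sulfenic acid `C[S:7][OH:6]` has a methyl group on S7, and S7 is joined to O6, which carries H6. In the vinyl sulfoxide `CO[C:1](=[CH2:3])[S@@:7](C)=[O:6]`, C3 is a methylene end bearing the former H6 and its original hydrogen, drawn double to C1; C1 bears the methoxy group and S7; S7 bears the methyl group, C1 and O6, now drawn as a sulfur-oxygen double bond, and it is a stereocentre as drawn. Both barriers are electronic energies in the gas phase, counted from the separated molecules, on geometries from B3LYP-D3(BJ)/def2-SVP. From B3LYP-D3(BJ)/def2-SVP to B3LYP-D3(BJ)/def2-TZVP this step's barrier goes from 2.8 kcal/mol to 4.6 kcal/mol: by +1.8 kcal/mol. In its class the 338 steps computed alike have a median move of +1.7 kcal/mol; eight of ten moves range from +1.2 kcal/mol to +2.8 kcal/mol: this step lies inside that span. The barrier at B3LYP-D3(BJ)/def2-TZVP of a next step computed alike is estimated by its barrier at B3LYP-D3(BJ)/def2-SVP with the class's median added, give or take 1.1 kcal/mol: in the class itself that held for eight of ten or more of the steps. This step's own barriers, 2.8 kcal/mol at B3LYP-D3(BJ)/def2-SVP and 4.6 kcal/mol at B3LYP-D3(BJ)/def2-TZVP, differ by 1.8 kcal/mol; with the median added the sum reads 4.5 kcal/mol and misses by 0.1 kcal/mol: within the allowance. This step belongs to the 338 steps counted.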